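In `C1C[N+:5]([O-:1])=[CH:4]C1.c1coc(C[C:2]#[CH:9])n1>>c1coc(C[C:2]2=[CH:9][O:1][N:5]3CCC[C@@H:4]32)n1`, C4 of the cyclic nitrone bears one hydrogen and a ring methylene group, and a double bond joins it to N5. N5 carries the formal positive charge and is bonded to O1, which carries the formal negative charge, and to a second ring methylene group. The ring of the nitrone has five atoms: C4, N5 and three methylene groups. The other molecule is a terminal alkyne. Its end carbon, C9, bears one hydrogen, and C2 bears a methylene group that links the triple bond to an oxazole ring, at the ring carbon between oxygen and nitrogen. Two bonds form: C4-C2 joins the ring carbon of the nitrone to the substituted alkyne carbon, and O1-C9 joins the oxygen to the end carbon of the alkyne. In the same step C4-N5 drops to a single bond and C2-C9 drops to a double bond. The product contains a new ring of five atoms, made up of O1, N5, C4, C2 and C9, which shares the C4-N5 bond with the ring of the nitrone, and the formal charges on N5 and O1 are gone. For this reaction's class there is a card (the numbers of one class's reactions, counted together), made from 39 reactions that we computed ourselves; as drawn, each is a 1,3-dipolar cycloaddition of a nitrone to an alkyne; without exception they pair a nitrone with a terminal alkyne; where a reaction has more than one path, the card counts the one that bonds the substituted carbon of the alkyne to the carbon end of the dipole. The level is ωB97M-V/def2-TZVP//B3LYP-D3(BJ)/def2-SVP in the gas phase, the energies are electronic, and a barrier counts from the separated molecules. The card's median barrier is 11.8 kcal/mol, and eight of ten of its barriers lie between 9.1 kcal/mol and 13.7 kcal/mol. The card checks itself: one member is left out and estimated by the median of the rest, and so each in turn; the mean miss is 1.8 kcal/mol, and for 62% of the members the estimate comes within two kcal/mol. Without this reaction in the count the card's median, its estimate, is 11.6 kcal/mol. 11.8 kcal/mol is the barrier from this reaction's own calculation. Of the card's barriers eight in ten fill a range, and this one lies inside it. The estimate stands 0.2 kcal/mol too low, which is smaller than the 1.8 kcal/mol that the card errs by on the mean. At the saddle point, the card has C4-C2 between 2.16 Å and 2.26 Å in eight of ten reactions and estimates 2.22 Å; calculated: 2.23 Å; the card has O1-C9 between 1.98 Å and 2.12 Å in eight of ten reactions and estimates 2.08 Å; calculated: 2.04 Å.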